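The bonds to make in `N#C[C:9]([CH:8]=[CH2:6])=[CH2:3].N#C[C:5]#[C:4]C#N>>N#C[C:9]1=[CH:8][CH2:6][C:5](C#N)=[C:4](C#N)[CH2:3]1` are C6-C5 and C3-C4, and no bond has to break outright. The step drawn here, read from left to right, is a Diels-Alder reaction with an alkyne as the dienophile. The diene `[CH2:6]=[CH:8][C:9](=[CH2:3])C#N` is a chain of four carbons, running C3, C9, C8, C6. C3 and C6 are its two methylene ends, each with two hydrogens. Each end is tied to its neighbour by a double bond, C3 to C9 and C6 to C8. The inner carbon C8 carries one hydrogen. The inner carbon C9 carries a cyano group and no hydrogen, and that is the one substituent on the diene. The dienophile `N#C[C:5]#[C:4]C#N` has a carbon-carbon triple bond, C5-C4, with a cyano group on each of its two carbons and no hydrogen on either. C5 and C4 carry the same group, so the two labels differ by which end of the diene each one meets: C5 takes C6, the end beside the hydrogen-bearing C8, and C4 takes C3, the end beside the cyano-bearing C9. Within the diene, C6-C8 drops to a single bond, C9-C3 drops to a single bond, and C8-C9 rises to a double bond. The triple bond C5-C4 drops to a double bond. The product `N#C[C:9]1=[CH:8][CH2:6][C:5](C#N)=[C:4](C#N)[CH2:3]1` has a new six-membered ring of carbon atoms, with the methylene carbons C3 and C6 between the ring's two double bonds and cyano groups on C9, C5 and C4. On geometries from B3LYP-D3(BJ)/def2-SVP throughout: electronic energies in the gas phase, with barriers from the separated molecules. This step's barrier is 13.8 kcal/mol at B3LYP-D3(BJ)/def2-SVP and 18.6 kcal/mol at ωB97M-V/def2-TZVP: it moves by +4.8 kcal/mol. Eight of ten of the 78 steps of its class computed alike show a move between +3.9 kcal/mol and +7.8 kcal/mol, with a median of +5.5 kcal/mol: this step lies inside that span. In eight of ten or more of these steps the class's median, added to the barrier at B3LYP-D3(BJ)/def2-SVP, gave the barrier at ωB97M-V/def2-TZVP to within 2.3 kcal/mol: on a next step of the class computed alike allow for that much. On this step itself 13.8 kcal/mol with the median added gives 19.3 kcal/mol, 0.7 kcal/mol from the 18.6 kcal/mol at ωB97M-V/def2-TZVP: within that allowance.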